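We start where the forecaster started, with the bare drawing on the board: `CC[C:8]#[N+:4][N-:5]C.C[C:2](CO)=[CH2:6]>>CC[C:8]1=[N:4][N:5](C)[C@@:2](C)(CO)[CH2:6]1`. The step drawn here, read from left to right, is a 1,3-dipolar cycloaddition of a nitrile imine to an alkene. Partner A is `CC[C:8]#[N+:4][N-:5]C`, which bears N4, N5 and C8, and partner B is `[CH2:6]=[C:2](C)CO`, which bears C2 and C6.

The forecaster reasoned from the dipole at once: partner A should be high in energy and reactive. The forecaster judged partner B to be an unactivated alkene with alkyl-type substitution. It reasoned that such a partner would push the barrier somewhat up, and that the reactive dipole would still keep the barrier moderate. The forecaster pictured the two forming bonds next. It expected C8-C6 to be the shorter of the pair at the transition state. It reasoned that a doubly substituted C2 would make N5-C2 the more reluctant bond, and that this bond should therefore stand longer. The forecaster expected both partners to be only mildly distorted at that point, and it concluded that the transition state would be early, in a ring-forming step that should be fairly exothermic.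

Let us read the drawing once more before any number comes in. Neither molecule on the left contains a ring. In partner A, C8 carries an ethyl group and a triple bond to N4, and N4 carries the positive charge as drawn. N4 stands between C8 and N5, and N5 carries the negative charge and a methyl group. In partner B, C2 carries a methyl group and a hydroxymethyl group, and C6 is the bare methylene end of the double bond. Two bonds form, C8-C6 and N5-C2, and a ring of five atoms closes, made of C8, N4, N5, C2 and C6. C6-C2 drops to a single bond. C8-N4, triple on the left of the arrow, is drawn double on the right.

Now to the energies. Unless something else is named, an energy here is an electronic energy at ωB97M-V/def2-TZVP on geometries from B3LYP-D3(BJ)/def2-SVP in the gas phase and a barrier is counted from the complex of the two partners. How do the frontier orbitals of the two partners line up? Partner A has the HOMO of partner A at -5.7 eV at B3LYP-D3(BJ)/def2-SVP and the LUMO of partner A at -0.2 eV at B3LYP-D3(BJ)/def2-SVP. Partner B has the HOMO of partner B at -7.0 eV at B3LYP-D3(BJ)/def2-SVP and the LUMO of partner B at 0.1 eV at B3LYP-D3(BJ)/def2-SVP. The gap from the HOMO of partner A to the LUMO of partner B at B3LYP-D3(BJ)/def2-SVP, 5.8 eV, is smaller than the gap from the HOMO of partner B to the LUMO of partner A at B3LYP-D3(BJ)/def2-SVP, 6.8 eV.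

What kind of path connects the complex with the ring? The path has a single stage. How high is the climb along it? With the saddle point and the minima on both sides kept as optimised at B3LYP-D3(BJ)/def2-SVP, the barrier in electronic energy above the complex of the two partners in the gas phase comes to 9.2 kcal/mol at B3LYP-D3(BJ)/def2-SVP, 10.4 kcal/mol at B3LYP/6-31G(d), 10.4 kcal/mol at M06-2X/6-31G(d), 8.6 kcal/mol at PBE0-D3(BJ)/def2-SVP and 10.9 kcal/mol at ωB97M-V/def2-TZVP. The blind forecast of 14.0 kcal/mol for the barrier in electronic energy above the complex of the two partners at ωB97M-V/def2-TZVP//B3LYP-D3(BJ)/def2-SVP in the gas phase lies 3.1 kcal/mol over the calculated value. Beyond the top lies the ring, and the step as a whole comes with a -63.7 kcal/mol reaction energy in electronic energy between the minima at the two ends of the path at ωB97M-V/def2-TZVP//B3LYP-D3(BJ)/def2-SVP in the gas phase.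

The medium deserves a word here. At B3LYP-D3(BJ)/def2-SVP, in electronic energy, the SMD (solvation model based on density) continuum model of acetonitrile in place of the gas phase raises the barrier, counted from the separated molecules, by 2.5 kcal/mol. At B3LYP-D3(BJ)/def2-SVP, in electronic energy, the SMD (solvation model based on density) continuum model of toluene in place of the gas phase raises the barrier, counted from the separated molecules, by 1.4 kcal/mol.

Now we look at the transition state itself, beginning with the bond from C8 to C6. The optimised structure has a C8-C6 distance of 2.30 Å at the transition state. The forecast of 2.20 Å for C8-C6 is 0.10 Å shorter than the calculated value and counts as a hit. For the bond from N5 to C2 the calculation has an N5-C2 distance of 2.49 Å. The forecast of 2.55 Å for N5-C2 is 0.06 Å longer than the calculated value and counts as a hit. The product ring has a C8-C6 distance of 1.51 Å at the product end of the path and an N5-C2 distance of 1.49 Å.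

Next we need a scale for the bonds, and here bond orders are Wiberg bond orders in the IAO basis and charges are IAO charges, at B3LYP-D3(BJ)/def2-SVP. The forming bonds stand at a C8-C6 bond order of 0.25 at the transition state and an N5-C2 bond order of 0.18. Inside the partners we read a C8-N4 bond order of 2.08, a C6-C2 bond order of 1.65 and an N4-N5 bond order of 1.44. On the side of the charge, partner A has given up 0.04 e of charge at the transition state, and partner B has taken up 0.04 e of charge at the transition state.

How far have the new bonds come? C8-C6 has made 25% of its change in bond order at the transition state, and N5-C2 has made 19% of its change in bond order. On average the two forming bonds stand at 22% of their change in bond order, with a synchronicity of 0.86 at the transition state. The blind forecast that the transition state would be early holds: the saddle point is early.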